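`CO[B:5](OC)[CH2:4][CH:3]=[CH2:2].C=C[CH:9]=[O:7]`

Reading the drawing first: on the left, B5 carries two methoxy groups and an allyl chain attached through C4, and C9, the aldehyde carbon, carries one hydrogen, a vinyl group and the doubly bonded O7: `CO[B:5](OC)[CH2:4][CH:3]=[CH2:2].C=C[CH:9]=[O:7]>>C=C[C@@H:9]([CH2:2][CH:3]=[CH2:4])[O:7][B:5](OC)OC`.

The step drawn here, read from left to right, is an allylboration of an aldehyde.

The boron partner is the dimethyl ester of allylboronic acid: C4 is the methylene carbon on boron, C3 is its neighbour, and C2 is the terminal methylene carbon, double-bonded to C3. The other partner is propenal. The right side is one molecule, a borate triester. B5 there holds three oxygens, two of them in methoxy groups and the third O7. C9 is a stereocentre, drawn as one configuration, and bears hydrogen, the vinyl group, O7 and C2. Two bonds are new, C2-C9 and B5-O7. One is gone, C4-B5, and B5 passes from C4 to O7. O7-C9 drops to a single bond, and so does C2-C3. C3-C4 rises to a double bond. In the product, C4 is the terminal methylene carbon of the allyl chain, and C2 is the methylene carbon between C3 and C9.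

One set of geometries, optimised at B3LYP-D3(BJ)/def2-SVP, serves both levels; the energies are electronic, in the gas phase; reaction energies are differences between the separate, relaxed molecules of the two sides.

This step's reaction energy is -41.9 kcal/mol at B3LYP-D3(BJ)/def2-SVP and -36.8 kcal/mol at B3LYP-D3(BJ)/def2-TZVP; that is a shift of +5.1 kcal/mol.

Among the 98 steps counted for this class, the same change of level shifts the reaction energy by +6.1 kcal/mol in the median, by +5.1 kcal/mol to +6.9 kcal/mol in eight of ten; among those counted, this step lies at the lower end of that span.

On a further step of the class, add 6.1 kcal/mol to its reaction energy at B3LYP-D3(BJ)/def2-SVP to estimate the one at B3LYP-D3(BJ)/def2-TZVP, give or take 1.0 kcal/mol, as far as that span reaches from the median; such a margin covers the move from one level to the other and says nothing of the error left at the second.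

This step by the rule: -41.9 kcal/mol plus 6.1 kcal/mol comes to -35.8 kcal/mol; the calculation at B3LYP-D3(BJ)/def2-TZVP has -36.8 kcal/mol, a gap of 1.0 kcal/mol, inside the margin.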